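Let us begin with what the forecaster had in front of it. It could see the structures, the bonds that change, the level and the medium. It could not see a single number from the calculation. You get the same starting point, with the step as drawn: `C1CC1/[CH:6]=[CH:5]/[CH:8]=[CH2:1].O=C[C:3](Cl)=[CH2:9]>>O=C[C@:3]1(Cl)[C@H:6](C2CC2)[CH:5]=[CH:8][CH2:1][CH2:9]1`. The step drawn here, read from left to right, is a Diels-Alder reaction. Partner A is `[CH2:1]=[CH:8]/[CH:5]=[CH:6]/C1CC1`, which bears C1, C5, C6 and C8, and partner B is `[CH2:9]=[C:3](Cl)C=O`, which bears C3 and C9.

Read the drawing forward, atom by atom. C1 is the methylene end of partner A, and C6 at the other end of its chain carries the cyclopropyl group. C9 is the methylene end of partner B, and C3 carries the chlorine and the formyl group. Two bonds form, C1-C9 and C6-C3. C1-C8 drops to a single bond, C5-C6 drops to a single bond, and C9-C3 drops to a single bond. C8-C5 rises to a double bond. The product carries a six-membered ring, and the double bond left in that ring lies between C5 and C8.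

What would you conclude from the drawing alone? The forecaster reasoned that the formyl group and the chlorine on C3 would pull electron density out of partner B. It reasoned that C9 should then be the electron-poor end that partner A would attack first. The forecaster judged that C3 would be the slower end because of its substituents. The forecaster thought that the cyclopropyl group on C6 would act as a donor and raise the electron density at C1. The pairing of C1 with C9 should then be the first contact. The forecaster assumed that two substituted carbons meeting at C6-C3 would hold that contact out at a longer distance. It expected C1-C9 to be clearly shorter than C6-C3 at the saddle point. The forecaster reasoned that a donor on partner A and a doubly activated partner B should bring the barrier somewhat below that of the bare parent system. The forecaster concluded that the transition state should be early because the forming bonds would still be long and the carbons of partner A would only have begun to pyramidalize.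

Now the calculation takes over. The level is ωB97M-V/def2-TZVP//B3LYP-D3(BJ)/def2-SVP in the gas phase, the energies are given in electronic energy and a barrier is counted from the separated molecules, unless something else is named. Where does the step end up? The calculation arrives at a reaction energy that comes to -46.4 kcal/mol in electronic energy between the separate, relaxed molecules of the two sides at ωB97M-V/def2-TZVP//B3LYP-D3(BJ)/def2-SVP in the gas phase. And how high is the climb on the way there? You will meet two figures for it. The first is a barrier of 4.4 kcal/mol in electronic energy above the separated molecules at B3LYP-D3(BJ)/def2-SVP in the gas phase. The second is a barrier of 13.3 kcal/mol in electronic energy above the separated molecules at ωB97M-V/def2-TZVP//B3LYP-D3(BJ)/def2-SVP in the gas phase. The blind forecast of 17.0 kcal/mol for the barrier in electronic energy above the separated molecules at ωB97M-V/def2-TZVP//B3LYP-D3(BJ)/def2-SVP in the gas phase was 3.7 kcal/mol too high.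

Next, the geometry of the saddle point. How long is the contact at C9? The optimised structure has a C1-C9 distance of 1.98 Å at the transition state. The forecast of 2.15 Å for C1-C9 was 0.17 Å too long. For scale, the finished molecule has a C1-C9 distance of 1.53 Å at the product end of the path. And the contact at C6? Here the same structure shows a C6-C3 distance of 2.86 Å at the transition state. The forecast of 2.50 Å for C6-C3 was 0.36 Å too short. In the finished molecule you find a C6-C3 distance of 1.55 Å at the product end of the path.

What does it cost to bring the partners into that geometry? The bill opens with an electronic distortion energy of partner A of 13.9 kcal/mol at B3LYP-D3(BJ)/def2-SVP in the gas phase. Next comes an electronic distortion energy of partner B of 9.9 kcal/mol at B3LYP-D3(BJ)/def2-SVP in the gas phase. Against these stands an electronic interaction energy of -19.3 kcal/mol between the two distorted partners at the transition state at B3LYP-D3(BJ)/def2-SVP in the gas phase.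

The motion across the saddle point comes next. The structure has a single imaginary frequency of 480i cm-1. As for that motion, of the stretching of the two forming bonds in the imaginary mode, C1-C9 makes up 95%.

Before you look at electrons and bonds, one convention: the charges are IAO charges and the bond orders are of Wiberg's kind, in the IAO basis, at B3LYP-D3(BJ)/def2-SVP. Does charge pass between the partners? Partner A has given up 0.21 e of charge at the transition state, and partner B has taken up 0.21 e of charge at the transition state.

Finally, how far have the new bonds come? The saddle point has C1-C9 with a bond order of 0.50 at the transition state and C6-C3 with a bond order of 0.13. C1-C9 has covered 49% of the way to its product bond order, and C6-C3 has covered 14% of the way to its product bond order. The two forming bonds have made 31% of their change in bond order on average. The blind forecast that the transition state would be early holds: this is an early transition state.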